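What can the drawing settle before any number is known? The reaction is `[O-:7][c:5]1c(cccc1[C@H](Nc1cc(ccc1)OC)[C@H]1C(CCCC1)=O)C.[CH3:4][Br:1]>>[C@@H]1(C(=O)CCCC1)[C@H](c1[c:5]([O:7][CH3:4])c(C)ccc1)Nc1cc(ccc1)OC.[Br-:1]`. In the substrate, O7 carries the formal negative charge and sits on the ring carbon C5, whose two ring neighbours bear a methyl group and the arm with the amine nitrogen and the ring ketone. In the bromomethane, C4 bears three hydrogens and Br1. O7-C4 forms and C4-Br1 breaks. As drawn, the step is a substitution of halide by an aryloxide.

What may be supposed about the saddle point from these structures alone? The forecaster reasoned that charge spread into the ring would make O7 a weaker nucleophile. It thought that the amine hydrogen near O7 could stabilise that charge, and it expected part of this help to be lost at the transition state. The forecaster judged that the methyl carbon should be open to approach, and it argued that the leaving bromide should keep the intrinsic barrier down. The forecaster pictured an attractive well for the anion and its neutral partner that would keep the electronic energy of the transition state close to that of the separated molecules. It reasoned that joining two molecules into one would then add a free-energy cost from lost translational and rotational entropy. The forecaster expected C4-Br1 to be stretched beyond its normal length and O7-C4 to remain beyond a finished ether bond.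

So what does the geometry have to say? The optimised saddle point has 2.02 Å for O7-C4 and 2.37 Å for C4-Br1 in the transition state. The guess of 2.02 Å for O7-C4 came out right to the printed digit. On the bond to bromine, the guess of 2.33 Å for C4-Br1 proved 0.04 Å too short. Against what should these lengths be read? Two reference distances are a C4-Br1 distance of 1.96 Å at the path's start and an O7-C4 distance of 1.43 Å at the end of the path. How do the three reacting atoms line up? The calculation puts O7-C4-Br1 at 177° at the saddle.

What about the bonding itself? The charges and the Wiberg bond orders come from GFN2-xTB. The calculation assigns O7-C4 with a bond order of 0.35 at the saddle point and C4-Br1 with a bond order of 0.54, beside C5-O7 with a bond order of 1.24. Which partner supplies electrons? The substrate has given up charge at the transition state, and the bromomethane has taken up charge at the saddle point.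

How high is the step? OrbMol v2 (a neural network potential) yielded both energies and geometries. For the energies, values are gas-phase free energy (Grimme's treatment of low modes, 1 atm and 298 K), measured from the isolated molecules, if nothing else is said. This step has a 16.7 kcal/mol barrier. The blind forecast of 14.0 kcal/mol for the barrier proved 2.7 kcal/mol too low. How do the two sides of the reaction compare? The calculation arrives at a reaction energy that comes to 1.8 kcal/mol between the separate, relaxed molecules of the two sides. The path began from a single starting conformer. The potential approximates ωB97M-V/def2-TZVPD. In a polar solvent, which stabilises the halide ion, such an alkylation as a rule runs downhill; the uphill reaction energy holds for the gas phase.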